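Question: what does the barrier of the cycloaddition `Cl[c:3]1o[cH:9][cH:6][cH:7]1.CNC(=O)[CH:8]=[CH2:4]>>CNC(=O)[C@@H:8]1[C@H:9]2O[C@:3](Cl)([CH:7]=[CH:6]2)[CH2:4]1` amount to, and how does the figure depend on the kind of energy and on the starting point of the count?

Read the structures as drawn. In `Cl[c:3]1o[cH:9][cH:6][cH:7]1` the chlorine sits on C3, next to the ring oxygen, and C9 on the other side of that oxygen carries a hydrogen. In `CNC(=O)[CH:8]=[CH2:4]` the methylamide carbonyl group is attached to C8, and C4 is the free methylene end. C3-C4 forms and C9-C8 forms. The reacting atoms make a ring of six atoms at the endo transition state, where the amide carbonyl group is s-cis to the C8-C4 double bond, and the product is `CNC(=O)[C@H]1C[C@@]2(Cl)C=C[C@@H]1O2`.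

The forecaster reasoned that the cyclic stabilisation of the furan would be partly spent on the way to the transition state and largely lost in the product. It reasoned that the chlorine on C3 would slow the diene and that a secondary amide would be a weak activator of the alkene. From the structures one would thus expect a middling barrier. The release of energy was expected to be clear but tempered by the oxygen-bridged bicyclic frame.

For all energies, barriers are counted from the separated molecules; unless something else is named they are given in electronic energy, in the gas phase, at ωB97M-V/def2-TZVP//B3LYP-D3(BJ)/def2-SVP. On this convention the saddle point stands for a 17.6 kcal/mol barrier in electronic energy above the separated molecules at ωB97M-V/def2-TZVP//B3LYP-D3(BJ)/def2-SVP in the gas phase. The blind forecast of 21.5 kcal/mol for the barrier in electronic energy above the separated molecules at ωB97M-V/def2-TZVP//B3LYP-D3(BJ)/def2-SVP in the gas phase was 3.9 kcal/mol too high. For the energy of the whole step, the blind forecast of -13.0 kcal/mol for the reaction energy in electronic energy between the separate, relaxed molecules of the two sides at ωB97M-V/def2-TZVP//B3LYP-D3(BJ)/def2-SVP in the gas phase was 4.9 kcal/mol too high.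

Now the kind of energy. Zero-point energy is the vibrational energy that a molecule keeps even in its lowest state. With it included, the calculation finds an 18.8 kcal/mol barrier in electronic energy with zero-point energy above the separated molecules at ωB97M-V/def2-TZVP//B3LYP-D3(BJ)/def2-SVP in the gas phase. The enthalpy version is an 18.2 kcal/mol barrier in enthalpy above the separated molecules at ωB97M-V/def2-TZVP//B3LYP-D3(BJ)/def2-SVP in the gas phase. The next kind is the free energy, quoted as a 32.1 kcal/mol barrier in free energy (harmonic, 1 atm) above the separated molecules at ωB97M-V/def2-TZVP//B3LYP-D3(BJ)/def2-SVP in the gas phase. Treating the low modes differently leads to a 32.7 kcal/mol barrier in free energy (low modes after Grimme, 1 atm) above the separated molecules at ωB97M-V/def2-TZVP//B3LYP-D3(BJ)/def2-SVP in the gas phase. Changing the standard state as well leaves a 30.8 kcal/mol barrier in free energy (low modes after Grimme, 1 M) above the separated molecules at ωB97M-V/def2-TZVP//B3LYP-D3(BJ)/def2-SVP in the gas phase.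

Finally the starting point. The two partners can form a complex ahead of the saddle point, and counting from it yields a 22.1 kcal/mol barrier in electronic energy above the complex of the two partners at ωB97M-V/def2-TZVP//B3LYP-D3(BJ)/def2-SVP in the gas phase. With the same zero, the free energy comes out as a 24.3 kcal/mol barrier in free energy (low modes after Grimme, 1 M) above the complex of the two partners at ωB97M-V/def2-TZVP//B3LYP-D3(BJ)/def2-SVP in the gas phase.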